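Look at the two molecules on the board, and read them as drawn. On one side stands `[N-:1]=[N+:8]=[O:2]`, a chain of three atoms with N8 in the middle, N1 at one end and O2 at the other. N1 carries the formal negative charge and N8 the formal positive one. On the other side stands `COC(=O)O[CH:4]=[CH2:6]`. C4 and C6 are the two alkene carbons. C4 bears one hydrogen and an oxygen, and that oxygen is joined to a carbonyl carbon with a methoxy group on it. C6 is a methylene end with two hydrogens.

Now write the whole step out for yourselves: `[N-:1]=[N+:8]=[O:2].COC(=O)O[CH:4]=[CH2:6]>>COC(=O)O[C@@H:4]1[O:2][N:8]=[N:1][CH2:6]1`. As drawn, from left to right, this step is a 1,3-dipolar cycloaddition of nitrous oxide to an alkene.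

Read the right-hand side with me. O2 is bonded to C4 and N1 is bonded to C6, so two bonds form, O2-C4 and N1-C6. They close a ring of five atoms: C4, O2, N8, N1 and C6. In the same drawing, C4-C6 drops to a single bond, and O2-N8 drops to a single bond. On the right, C4 holds two oxygens, O2 in the ring and the one of the carbonate group. The formal charges of the left-hand side are gone.

Now to the path. Energies are given in electronic energy at B3LYP-D3(BJ)/def2-SVP in the gas phase and a barrier is counted from the complex of the two partners, unless something else is named. In the same way, by bond order is meant the Wiberg bond order in the IAO basis.

Fix your eye on O2-C4 and N1-C6. 3% of the way along the stretch of the path in which the bonds change, the electronic energy at B3LYP-D3(BJ)/def2-SVP in the gas phase lies 14.5 kcal/mol above the complex of the two partners; O2-C4 measures 2.47 Å (bond order 0.05), N1-C6 measures 2.43 Å (0.07).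

How high is the climb? You meet a barrier that comes to 27.7 kcal/mol in electronic energy above the complex of the two partners at B3LYP-D3(BJ)/def2-SVP in the gas phase in the calculation. Right beside it stands a barrier that comes to 31.6 kcal/mol in electronic energy above the complex of the two partners at ωB97M-V/def2-TZVP//B3LYP-D3(BJ)/def2-SVP in the gas phase.

Where does the transition state lie? 43% of the stretch of the path in which the bonds change lies before the transition state. Count by bond order as well: the two forming bonds have made 39% of their change in bond order at the transition state, on average: by that measure (under 40% early, over 60% late) it is early; where it lies on the way, in per cent of the stretch, is another measure.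

And the two new bonds, do they change together or one after the other? Along the path N1-C6 changes before O2-C4. Along the path the bonds change in one stage. Take each bond by its label: N1-C6 has made half of its change by 45% of the stretch of the path in which the bonds change, and O2-C4 has made half of its change by 61% of that stretch.

Now go on along the path. Look again at O2-C4 and N1-C6. 98% of the way along the stretch of the path in which the bonds change, the electronic energy at B3LYP-D3(BJ)/def2-SVP in the gas phase lies 1.8 kcal/mol below the complex of the two partners; O2-C4 measures 1.54 Å (bond order 0.86), N1-C6 measures 1.50 Å (0.97). The point at 98% of that stretch is not the path's end: its energy stands 4.3 kcal/mol above the minimum at the product end of the path. The whole step comes with a reaction energy that comes to -6.1 kcal/mol in electronic energy between the minima at the two ends of the path at B3LYP-D3(BJ)/def2-SVP in the gas phase.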